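`CC(=O)O[C:1]1=[CH:8][C@@H:9](C)[N:7]=[N:6][CH2:5]1`

C9-N7 and C5-N6 are the two bonds that have to break, and the ring opens at those two places: `CC(=O)O[C:1]1=[CH:8][C@@H:9](C)[N:7]=[N:6][CH2:5]1>>CC(=O)O[C:1](/[CH:8]=[CH:9]\C)=[CH2:5].[N:7]#[N:6]`. As drawn, from left to right, this step is a retro-Diels-Alder loss of dinitrogen from a 3,6-dihydropyridazine to a diene.

Start with the left side. The reactant `CC(=O)O[C:1]1=[CH:8][C@@H:9](C)[N:7]=[N:6][CH2:5]1` is a six-membered ring of four carbons and two nitrogens. Going round it by label: C1 is double-bonded to C8, C8 single-bonded to C9, C9 to N7, N7 double-bonded to N6, N6 to C5, and C5 back to C1. C1 carries the acetoxy group through its ester oxygen, C8 has one hydrogen, C5 has two, and C9 has one hydrogen and a methyl group.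

Now the right side, which has two molecules. One is dinitrogen, `[N:7]#[N:6]`, made of N6 and N7 alone. The other is the open-chain diene `[CH2:5]=[C:1](/[CH:8]=[CH:9]\C)OC(C)=O`, its carbon chain running C5, C1, C8, C9, with the methyl group at the end. N6-N7, drawn double in the ring, is a triple bond in the dinitrogen. C1-C5 rises to a double bond, C9-C8 rises to a double bond, and C8-C1 drops to a single bond. C9 is a stereocentre in the ring and an alkene carbon in the diene. The C9-C8 double bond is drawn cis, with C1 and the methyl group on one side.

A reaction energy is the difference between the separate, relaxed molecules of the two sides; one set of geometries, optimised at B3LYP-D3(BJ)/def2-SVP, serves both levels; the comparison is of electronic energies in the gas phase. This step's reaction energy is -29.8 kcal/mol at B3LYP-D3(BJ)/def2-SVP and -34.4 kcal/mol at B3LYP-D3(BJ)/def2-TZVP: the reaction energy shifts by -4.6 kcal/mol. Among the 345 steps counted for this class, the same change of level shifts the reaction energy by -6.1 kcal/mol in the median, by -6.6 kcal/mol to -5.5 kcal/mol in eight of ten; this step is among those counted and lies over that span. As to a further step of the class, take 6.1 kcal/mol off its reaction energy at B3LYP-D3(BJ)/def2-SVP to estimate the one at B3LYP-D3(BJ)/def2-TZVP, allowing 0.6 kcal/mol, as far as that span reaches from the median; such a margin covers the move from one level to the other and says nothing of the error left at the second. On this step: -29.8 kcal/mol less 6.1 kcal/mol gives -35.9 kcal/mol; the calculation at B3LYP-D3(BJ)/def2-TZVP has -34.4 kcal/mol, 1.5 kcal/mol away, outside the margin.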